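Two bonds have to be made in `O=C/[CH:1]=[CH:2]/[CH:7]=[CH:5]/CCCC[CH:4]=[CH2:3]>>O=C[C@@H:1]1[CH2:3][C@@H:4]2CCCC[C@@H:5]2[CH:7]=[CH:2]1`: C5-C4 and C1-C3. C5-C7, C2-C1 and C4-C3 each drop to a single bond, and C7-C2 rises to a double bond. I check the labels once more. C1 carries the carbonyl group. C5 and C4 are linked through a chain of four carbons, so C5-C4 closes one six-membered ring. C1, C2, C7, C5, C4 and C3 make up a second six-membered ring, and the two rings share C5-C4. The step drawn here, read from left to right, is an intramolecular Diels-Alder reaction.

I have one saddle point for this step, and it was optimised, with the minima on both sides, at B3LYP-D3(BJ)/def2-SVP. Its shape is cis, and the carbonyl group on C1 is s-trans. Every other level I use is a single point on those geometries. What does going to each of those levels do to the barrier? How high is the barrier at each one? And what happens to the reaction energy? Here the level is B3LYP-D3(BJ)/def2-SVP in the gas phase, energies are told in electronic energy and a barrier is measured from the reactant at its lowest located minimum, save where something else is named.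

I fix my order by the names of the levels: the two that open like the geometry's own, then the two that open otherwise. I take the first of that pair now. Set against B3LYP-D3(BJ)/def2-SVP, B3LYP/6-31G(d)//B3LYP-D3(BJ)/def2-SVP raises the barrier, counted from the reactant at its lowest located minimum, by 8.4 kcal/mol; both barriers are in electronic energy in the gas phase. I write that down and go to the second of the pair. Set against B3LYP-D3(BJ)/def2-SVP, B3LYP-D3(BJ)/def2-TZVP//B3LYP-D3(BJ)/def2-SVP raises the barrier, counted from the reactant at its lowest located minimum, by 3.4 kcal/mol; both barriers are in electronic energy in the gas phase. Now the first of the other two names. Set against B3LYP-D3(BJ)/def2-SVP, PBE0-D3(BJ)/def2-SVP//B3LYP-D3(BJ)/def2-SVP lowers the barrier, counted from the reactant at its lowest located minimum, by 2.1 kcal/mol; both barriers are in electronic energy in the gas phase. One level remains. Set against B3LYP-D3(BJ)/def2-SVP, ωB97X-D/def2-TZVP//B3LYP-D3(BJ)/def2-SVP raises the barrier, counted from the reactant at its lowest located minimum, by 6.9 kcal/mol; both barriers are in electronic energy in the gas phase.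

Those are only the shifts. I still need the barriers themselves, in the same order, starting from the geometry's own level. My computed reference is a barrier of 19.6 kcal/mol in electronic energy above the reactant at its lowest located minimum at B3LYP-D3(BJ)/def2-SVP in the gas phase. Then the list of four begins, and the calculation has a barrier of 28.0 kcal/mol in electronic energy above the reactant at its lowest located minimum at B3LYP/6-31G(d)//B3LYP-D3(BJ)/def2-SVP in the gas phase. Next I write a barrier of 23.0 kcal/mol in electronic energy above the reactant at its lowest located minimum at B3LYP-D3(BJ)/def2-TZVP//B3LYP-D3(BJ)/def2-SVP in the gas phase. The third line of my notes holds a barrier of 17.5 kcal/mol in electronic energy above the reactant at its lowest located minimum at PBE0-D3(BJ)/def2-SVP//B3LYP-D3(BJ)/def2-SVP in the gas phase. My list closes with a barrier of 26.5 kcal/mol in electronic energy above the reactant at its lowest located minimum at ωB97X-D/def2-TZVP//B3LYP-D3(BJ)/def2-SVP in the gas phase.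

One question stays open: the two ends of the step. Three carbon-carbon double bonds go in, one comes out, and two new single bonds appear. I keep my order once more. The geometry's own level comes with a -34.9 kcal/mol reaction energy in electronic energy between the reactant and the product, each at its lowest located minimum at B3LYP-D3(BJ)/def2-SVP in the gas phase. Beside it I note a -26.0 kcal/mol reaction energy in electronic energy between the reactant and the product, each at its lowest located minimum at B3LYP/6-31G(d)//B3LYP-D3(BJ)/def2-SVP in the gas phase. Then I note a -26.5 kcal/mol reaction energy in electronic energy between the reactant and the product, each at its lowest located minimum at B3LYP-D3(BJ)/def2-TZVP//B3LYP-D3(BJ)/def2-SVP in the gas phase. The next line holds a -45.4 kcal/mol reaction energy in electronic energy between the reactant and the product, each at its lowest located minimum at PBE0-D3(BJ)/def2-SVP//B3LYP-D3(BJ)/def2-SVP in the gas phase. I finish the step with a -36.1 kcal/mol reaction energy in electronic energy between the reactant and the product, each at its lowest located minimum at ωB97X-D/def2-TZVP//B3LYP-D3(BJ)/def2-SVP in the gas phase.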